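Let us start with the bonds. In `C1CC[C:6]2(C1)[O:8][O:5][O:1][CH2:7]2` two bonds break: C6-C7 breaks, and O5-O1 breaks. Two others change their order: C6-O8 rises to a double bond, and O1-C7 rises to a double bond.

What do you hold in your hand at the start? A five-membered ring of two carbon atoms and three oxygen atoms in a row, joined through the spiro carbon C6 to a cyclopentane ring. And what comes out? Follow the labels. O1 and C7 leave as `C=O`. C6 keeps O8, O8 keeps O5, and the cyclopentane ring stays whole, so you get `[O-:5][O+:8]=[C:6]1CCCC1`, drawn with a positive formal charge on O8 and a negative one on O5. One molecule gives two molecules in one step.

The saddle point of this step, and the minima on both sides of it, were optimised at B3LYP-D3(BJ)/def2-SVP in the gas phase. Every other level you will hear about now is a single point on those geometries.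

Here are the open questions. How high is the barrier? And how much does the number depend on the level that is named with it?

You need a convention for that: energies are given in electronic energy at B3LYP-D3(BJ)/def2-SVP in the gas phase, unless something else is named, and a barrier is counted from the reactant at its lowest located minimum.

Take the shifts, level by level, before the barriers themselves. What does the dispersion term do? In this case, at B3LYP-D3(BJ)/def2-SVP, in electronic energy, the D3(BJ) dispersion term moves the barrier, counted from the reactant at its lowest located minimum, by 0.5 kcal/mol, which counts as about the same. Now leave the geometry's own level behind. For the next one, going from B3LYP-D3(BJ)/def2-SVP to M06-2X/def2-TZVP//B3LYP-D3(BJ)/def2-SVP, in electronic energy in the gas phase, raises the barrier, counted from the reactant at its lowest located minimum, by 10.8 kcal/mol. Then comes a further name with the basis set of the geometry, where going from B3LYP-D3(BJ)/def2-SVP to ωB97X-D/def2-SVP//B3LYP-D3(BJ)/def2-SVP, in electronic energy in the gas phase, raises the barrier, counted from the reactant at its lowest located minimum, by 5.3 kcal/mol. Keep that name and change the basis set, and going from B3LYP-D3(BJ)/def2-SVP to ωB97X-D/def2-TZVP//B3LYP-D3(BJ)/def2-SVP, in electronic energy in the gas phase, raises the barrier, counted from the reactant at its lowest located minimum, by 6.1 kcal/mol.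

So what are the barriers themselves, in that order of levels? For this ring opening, on the geometries optimised at B3LYP-D3(BJ)/def2-SVP, the saddle point's and those of the minima on both sides, the barrier in electronic energy above the reactant at its lowest located minimum in the gas phase comes to 13.9 kcal/mol at B3LYP-D3(BJ)/def2-SVP, 14.5 kcal/mol at B3LYP/def2-SVP, 24.7 kcal/mol at M06-2X/def2-TZVP, 19.3 kcal/mol at ωB97X-D/def2-SVP and 20.0 kcal/mol at ωB97X-D/def2-TZVP.

And where do the two products lie with respect to the ring? At the geometry's own level the calculation finds a reaction energy in electronic energy between the separate, relaxed molecules of the two sides at B3LYP-D3(BJ)/def2-SVP in the gas phase that comes to -0.4 kcal/mol. With the dispersion term left out you get a reaction energy in electronic energy between the separate, relaxed molecules of the two sides at B3LYP/def2-SVP//B3LYP-D3(BJ)/def2-SVP in the gas phase that comes to -4.6 kcal/mol. The next level yields a reaction energy in electronic energy between the separate, relaxed molecules of the two sides at M06-2X/def2-TZVP//B3LYP-D3(BJ)/def2-SVP in the gas phase that comes to 1.0 kcal/mol. After it you have a reaction energy in electronic energy between the separate, relaxed molecules of the two sides at ωB97X-D/def2-SVP//B3LYP-D3(BJ)/def2-SVP in the gas phase that comes to 2.5 kcal/mol. The remaining level has a reaction energy in electronic energy between the separate, relaxed molecules of the two sides at ωB97X-D/def2-TZVP//B3LYP-D3(BJ)/def2-SVP in the gas phase that comes to -2.0 kcal/mol.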